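Groups on and next to the labelled carbons can be read off the reaction as drawn: `[OH+]=[C:6]([CH:7]=[CH2:3])[C:5](Oc1ccccc1)=[CH2:4]>>O[C:6]1=[C:5](Oc2ccccc2)[CH2:4][CH2:3][CH+:7]1`. The step drawn here, read from left to right, is a Nazarov cyclisation.

The reactant `[CH2:3]=[CH:7][C:6](=[OH+])[C:5](=[CH2:4])Oc1ccccc1` is a cation built on an open chain of five labelled carbons, running C3, C7, C6, C5, C4. C6 stands in the middle of this chain and carries an oxygen joined to it by a double bond. That oxygen bears one hydrogen and the formal positive charge. On one side of C6 lies C7, which bears one hydrogen and is doubly bonded to the methylene end C3. On the other side lies C5, which bears a phenoxy group and is doubly bonded to the methylene end C4. The phenoxy oxygen stands directly on C5, and the phenyl ring is attached through that oxygen. The two chain ends, C3 and C4, carry hydrogens and nothing else. Both sides of the reaction hold the same atoms and a single positive charge.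

The chain ends become joined: C3-C4 forms, as the one new carbon-carbon bond of the step. C3-C7 drops to a single bond, and C5-C4 drops to a single bond. The product `O[C:6]1=[C:5](Oc2ccccc2)[CH2:4][CH2:3][CH+:7]1` holds a new five-membered carbon ring made up of C3, C4, C5, C6 and C7. In it C3 and C4 are methylene groups, C6 bears a hydroxy group, C5 bears the phenoxy group, and a double bond joins these two oxygen-bearing carbons. C7 bears one hydrogen and the formal positive charge.

Both barriers count from the reactant at its lowest located minimum, at B3LYP-D3(BJ)/def2-SVP in the gas phase, with geometries and harmonic frequencies of that level; in this class one molecule passes through the saddle point. The energy that vibrations keep at absolute zero, the zero-point energy, differs between starting point and saddle point: that difference is added. A correction of -0.4 kcal/mol leads from 13.8 kcal/mol in electronic energy to 13.4 kcal/mol with zero-point energy. In the 133 reactions counted for this class the median correction is -0.8 kcal/mol, four in five from -1.0 kcal/mol to -0.5 kcal/mol. Among these reactions a correction of -0.8 kcal/mol brought the electronic barrier to the one with zero-point energy, within a margin of 0.3 kcal/mol, in at least four cases in five. Here: 13.0 kcal/mol with the median correction, 13.4 kcal/mol by the calculation: 0.4 kcal/mol apart, outside the margin.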